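This case opens with what a forecaster could see before any calculation: two drawn structures, the bonds that change, the level, the medium and the question put to it. It could see no energy, no distance and no charge. The step as drawn is `FC(F)(F)c1cccc([C@H:9]([CH:6]=[CH2:3])[S:5][C:8]#[N:7])c1>>FC(F)(F)c1cccc(/[CH:9]=[CH:6]\[CH2:3][N:7]=[C:8]=[S:5])c1`. As drawn, from left to right, this step is a [3,3]-sigmatropic rearrangement of an allylic cyanate or thiocyanate to an isocyanate or isothiocyanate.

Reading the labels, C9 carries the aryl ring, whose trifluoromethyl group stands meta to it. C9 also carries the alkene carbons C6 and C3, and it is bonded to S5 of the thiocyanate group, with C8 and N7 as the cyano part. S5-C9 breaks and N7-C3 forms, so the thiocyanate unit moves from C9 to the other end of the alkene, joined now through nitrogen. C9-C6 rises to a double bond and C6-C3 drops to a single bond. N7-C8, triple as drawn in the reactant, is double in the product, and C8-S5 rises to a double bond. The reacting atoms C9, C6, C3, N7, C8 and S5 form a ring of six atoms at the transition state.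

From these drawings the forecaster reasoned that the benzylic position of C9 would lower the cost of stretching S5-C9. It reasoned that the new double bond at C9, conjugated with the ring, would help as well. The forecaster thought the trifluoromethyl group would hurt a little from its meta position. It argued that a polar transition state would receive no help from a surrounding medium. The forecaster guessed a single figure for the barrier from that balance. For the geometry, the forecaster reasoned that the soft, polarisable thiocyanate would leave S5-C9 considerably stretched. It expected N7-C3 to be still long at the same point. The forecaster judged the product to be the more stable isomer because of its conjugated double bond and its stronger isothiocyanate linkage. It concluded that the transition state should be central between reactant and product.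

Energies come next. Unless the sentence names something else, read every energy as electronic energy at ωB97M-V/def2-TZVP on geometries from B3LYP-D3(BJ)/def2-SVP in the gas phase and every barrier as measured from the reactant at its lowest located minimum. The energy balance of the whole step is a reaction energy that comes to -5.5 kcal/mol in electronic energy between the reactant and the product, each at its lowest located minimum at ωB97M-V/def2-TZVP//B3LYP-D3(BJ)/def2-SVP in the gas phase. The climb itself comes out as a barrier of 26.0 kcal/mol in electronic energy above the reactant at its lowest located minimum at ωB97M-V/def2-TZVP//B3LYP-D3(BJ)/def2-SVP in the gas phase. The blind forecast of 27.0 kcal/mol for the barrier in electronic energy above the reactant at its lowest located minimum at ωB97M-V/def2-TZVP//B3LYP-D3(BJ)/def2-SVP in the gas phase lies 1.0 kcal/mol over the calculated value and counts as a hit.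

The geometry of the saddle point is the next question. The path runs in one stage, and the structure carries a single imaginary frequency of 232i cm-1. The breaking carbon-sulfur bond appears as S5-C9 measuring 1.90 Å at the reactant end of the path and then as S5-C9 measuring 2.68 Å at the transition state. The forecast of 2.45 Å for S5-C9 is 0.23 Å shorter than the calculated value. The forming carbon-nitrogen bond ends as N7-C3 measuring 1.44 Å at the product end of the path, and it appears in the saddle-point structure as N7-C3 measuring 2.25 Å at the transition state. The forecast of 2.30 Å for N7-C3 is 0.05 Å longer than the calculated value and counts as a hit. Of the stretching of the two forming and breaking bonds in the imaginary mode, N7-C3 makes up 73%.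

What remains is how the electrons are shared out around the ring. The bond orders are of Wiberg's kind, in the IAO basis and the charges are IAO charges, at B3LYP-D3(BJ)/def2-SVP. Sulfur is assigned S5 with a charge of 0.22 e at the reactant end of the path and S5 with a charge of -0.02 e at the transition state. The benzylic carbon shows C9 with a charge of -0.15 e at the reactant end of the path and C9 with a charge of -0.05 e at the transition state. On the opposite side of the ring, the cyano nitrogen has N7 with a charge of -0.23 e at the reactant end of the path and N7 with a charge of -0.31 e at the transition state. The terminal alkene carbon has C3 with a charge of -0.27 e at the reactant end of the path and C3 with a charge of -0.15 e at the transition state.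

Within the thiocyanate unit, the saddle-point structure has C8-S5 with a bond order of 1.50 and N7-C8 with a bond order of 2.43. The carbon chain has C9-C6 with a bond order of 1.43 and C6-C3 with a bond order of 1.49. The two bonds that carry the step stand as N7-C3 with a bond order of 0.25 and S5-C9 with a bond order of 0.27. N7-C3 has made 25% of its change in bond order, and S5-C9 has made 70% of its change in bond order. On average the two forming and breaking bonds stand at 47% of their change in bond order, and the calculation reports a synchronicity of 0.53 at the transition state. The blind forecast that the transition state would be central holds: the transition state is central.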